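The bonds to be made in `CC[C:2]#[N+:3][O-:5].CCOC(=O)[C:1]#[CH:9]>>CCOC(=O)[c:1]1[o:5][n:3][c:2](CC)[cH:9]1` are C2-C9 and O5-C1, and none is drawn as breaking. On the left, C2 carries the ethyl group and is joined to N3, which is joined to O5; N3 bears a positive formal charge and O5 a negative one. In the other molecule, C1 carries the ester group and is joined to C9. C2-N3 and C9-C1 are drawn as triple bonds. On the right, the five atoms C1, O5, N3, C2 and C9 make one ring, with the ester group on C1, the ethyl group on C2 and a hydrogen on C9.

As drawn, from left to right, this step is a 1,3-dipolar cycloaddition of a nitrile oxide to an alkyne.

On the way to that ring lies a saddle point, at which the reacting atoms form a ring of five atoms. How high is it? And what stands behind that one word, barrier: which starting point, which method, which surroundings?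

Here the level is ωB97M-V/def2-TZVP//B3LYP-D3(BJ)/def2-SVP in the gas phase, energies are told in electronic energy and a barrier is measured from the separated molecules, save where something else is named. The climb to the saddle point then comes out as a barrier of 12.4 kcal/mol at ωB97M-V/def2-TZVP//B3LYP-D3(BJ)/def2-SVP in the gas phase, in electronic energy, above the separated molecules.

The reactant end of the path is a minimum of its own, the complex of the two partners. What is the climb from that minimum? The same saddle point carries a barrier of 18.2 kcal/mol at ωB97M-V/def2-TZVP//B3LYP-D3(BJ)/def2-SVP in the gas phase, in electronic energy, above the complex of the two partners.

How far apart do the two starting points lie with the method that made the geometries? Counted from the complex of the two partners the barrier in electronic energy at B3LYP-D3(BJ)/def2-SVP in the gas phase is 8.6 kcal/mol higher than counted from the separated molecules. The depth of the complex is no sharp number here: in a double-zeta basis close partners borrow each other's basis functions, and that lowers both the complex and the transition state by a few kcal/mol against the separated molecules.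

What does the method alone do to the climb from the separated molecules? Keeping the structures of the saddle point and of the minima on both sides as B3LYP-D3(BJ)/def2-SVP gave them, the barrier in electronic energy above the separated molecules in the gas phase is 7.5 kcal/mol at B3LYP-D3(BJ)/def2-SVP, 11.7 kcal/mol at B3LYP/6-31G(d), 10.2 kcal/mol at B3LYP-D3(BJ)/def2-TZVP and 12.4 kcal/mol at ωB97M-V/def2-TZVP.

Each of two of these values can also be set against the method of the geometries. For the small basis without the dispersion term, with B3LYP-D3(BJ)/def2-SVP as the reference, B3LYP/6-31G(d)//B3LYP-D3(BJ)/def2-SVP gives a barrier, counted from the separated molecules, that is 4.2 kcal/mol higher, in electronic energy in the gas phase. For the triple-zeta basis, with B3LYP-D3(BJ)/def2-SVP as the reference, B3LYP-D3(BJ)/def2-TZVP//B3LYP-D3(BJ)/def2-SVP gives a barrier, counted from the separated molecules, that is 2.7 kcal/mol higher, in electronic energy in the gas phase.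

The surroundings come last, with two continuum models and two solvents making four cases. What does each do to the climb?

Going from the gas phase to a conductor-like polarizable continuum model of acetonitrile at B3LYP-D3(BJ)/def2-SVP, in electronic energy, moves the barrier, counted from the separated molecules, by 0.7 kcal/mol: the two values count as about the same. Going from the gas phase to the SMD (solvation model based on density) continuum model of acetonitrile at B3LYP-D3(BJ)/def2-SVP, in electronic energy, moves the barrier, counted from the separated molecules, by 0.2 kcal/mol: the two values count as about the same. Going from the gas phase to a conductor-like polarizable continuum model of toluene at B3LYP-D3(BJ)/def2-SVP, in electronic energy, moves the barrier, counted from the separated molecules, by 0.5 kcal/mol: the two values count as about the same. Going from the gas phase to the SMD (solvation model based on density) continuum model of toluene at B3LYP-D3(BJ)/def2-SVP, in electronic energy, moves the barrier, counted from the separated molecules, by 0.7 kcal/mol: the two values count as about the same.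

Where does the step lead, once the ring is closed? The path has a reaction energy of -81.3 kcal/mol at ωB97M-V/def2-TZVP//B3LYP-D3(BJ)/def2-SVP in the gas phase, in electronic energy, between the minima at the two ends of the path. The geometries' own method gives a reaction energy of -75.9 kcal/mol at B3LYP-D3(BJ)/def2-SVP in the gas phase, in electronic energy, between the minima at the two ends of the path.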